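`CC[C:8]#[N+:1][CH2-:7].c1ccc([C:6]#[CH:2])nc1>>CC[C:8]1=[N:1][CH2:7][C:6](c2ccccn2)=[CH:2]1`

`CC[C:8]#[N+:1][CH2-:7].Cl[C:6]#[CH:2]>>CC[C:8]1=[N:1][CH2:7][C:6](Cl)=[CH:2]1`

Each of the two reactions drawn here, read from left to right, is a 1,3-dipolar cycloaddition of a nitrile ylide to an alkyne.

The single change between the two structures is the group on C6: the 2-pyridyl member carries a pyridine ring, joined through the ring carbon next to the ring nitrogen, and the chloro member carries a chlorine atom. C6 is one of the two alkyne carbons and takes part in a new bond, so the changed group sits directly on a reacting atom. The nitrile ylide is the same molecule in both members: an ethyl group stands on C8, C8 is triply bonded to N1, and N1 is bonded to the methylene carbon C7. N1 bears the formal positive charge and C7 the formal negative charge. The other partner is a terminal alkyne, with a hydrogen on C2. Two bonds form in both reactions, C8-C2 and C7-C6, and no bond breaks as drawn. C2-C6 is a triple bond in the alkyne and a double bond in the product. Each product is a neutral five-membered ring of N1, C7, C6, C2 and C8, with a carbon-nitrogen double bond at the ethyl-bearing carbon and a methylene group at C7. The 2-pyridyl member's product keeps the pyridine ring on C6; the chloro member's product keeps the chlorine there.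

The numbers compared are electronic energies in the gas phase; each structure is the one optimised at B3LYP-D3(BJ)/def2-SVP, whatever the level of its energy; two barriers that lie 1.0 kcal/mol or less apart count as too close to call; the zero of both barriers is the separated molecules.

The barriers at M06-2X/def2-TZVP are 5.5 kcal/mol for the 2-pyridyl member and 7.7 kcal/mol for the chloro member: the 2-pyridyl member has the lower barrier, by 2.2 kcal/mol.

At ωB97M-V/def2-TZVP the barrier is 5.4 kcal/mol for the 2-pyridyl member and 7.2 kcal/mol for the chloro member: the two lie 1.8 kcal/mol apart, and the 2-pyridyl member has the lower barrier.

The change from M06-2X/def2-TZVP to ωB97M-V/def2-TZVP moves the 2-pyridyl member's barrier by -0.1 kcal/mol and the chloro member's by -0.5 kcal/mol; the gap, the chloro member's barrier less the 2-pyridyl member's, goes from +2.2 kcal/mol to +1.8 kcal/mol: a move of 0.4 kcal/mol.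

Over 327 counted pairs, made of 302 reactions of this class, by size, the median move is 0.4 kcal/mol for a barrier and 0.2 kcal/mol for a gap, and eight gaps of ten move by 0.3 kcal/mol or less; taken over the 203 pairs whose gap is called at M06-2X/def2-TZVP: the same order at ωB97M-V/def2-TZVP in 195, the other order in none, too close to call in 8; this pair is one of those counted.

As for a further pair of this class, the gap at ωB97M-V/def2-TZVP is estimated as the gap at M06-2X/def2-TZVP, plus or minus 0.3 kcal/mol in eight cases of ten; the barriers themselves move at least twice as far: 0.4 kcal/mol in the median against 0.2 kcal/mol; what is counted is what the change of level does to a pair's gap, not the error of either level.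

This pair's own move of the gap, 0.4 kcal/mol, lies beyond the 0.3 kcal/mol that covers eight cases of ten; the order of the two holds, with the 2-pyridyl member the lower at M06-2X/def2-TZVP as at ωB97M-V/def2-TZVP.

How often such an estimate holds was counted on some computed cases of the class; for further cases it may hold less often.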